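Question: how high is the barrier of the step below, where does it stand among the steps of its class, and what does it say for a next step of that class?

Answer: in `N/[CH:2]=[CH:4]/[CH:1]=[C:3]=O>>N[C@@H:2]1[C@H:1]2[C:3](=O)[C@H:4]21` an amino group sits on C2 and an oxygen atom on C3, while C1 and C4 bear one hydrogen each. In this step, as in every member of its class, two carbon-carbon bonds form and two carbon-carbon double bonds become single bonds; the members are steps that start from one molecule, all from a public data set and recomputed here. In the steps of one class the same bonds change and the same ones share an atom; the members have at most 9 non-hydrogen atoms. The reactant is an open chain of four carbon atoms, running C2, C4, C1, C3, with the amino nitrogen at one end and the oxygen at the other. C2 and C4 share a double bond, across which the amino group and C1 stand trans, and C2 also bears one hydrogen. A single bond joins C4 to C1. C1 and C3 share a second double bond, and C3, which bears no hydrogen, is the central carbon of a ketene. In the step, C2-C1 forms and C4-C3 forms, C2-C4 drops to a single bond and C1-C3 drops to a single bond. The product is a bicyclobutanone: one three-membered ring of C1, C2 and C4 and another of C1, C3 and C4 share the C1-C4 bond. C2 now bears the amino group and one hydrogen, C3 is a ketone carbon, and C1 and C4 are bridgehead carbons with one hydrogen each.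

On geometries from B3LYP-D3(BJ)/def2-SVP throughout: electronic energies in the gas phase, with barriers from the minimum at the reactant end of the path. This step's barrier reads 48.0 kcal/mol at B3LYP-D3(BJ)/def2-SVP and 48.3 kcal/mol at ωB97M-V/def2-TZVP, a move by +0.3 kcal/mol. For that change the class's median is +0.1 kcal/mol over 53 steps computed alike; eight of ten lie between -5.1 kcal/mol and +2.6 kcal/mol; this step lies inside that span. A small median move, +0.1 kcal/mol: the allowance is what to mind; take the barrier at B3LYP-D3(BJ)/def2-SVP of a next step computed alike and add the median of its class; the barrier at ωB97M-V/def2-TZVP should lie within 5.2 kcal/mol of that: of the steps counted, eight of ten or more bear that out. If nothing is added, this step's barrier at B3LYP-D3(BJ)/def2-SVP is 0.3 kcal/mol off the one at ωB97M-V/def2-TZVP; adding the median gives 48.1 kcal/mol and leaves 0.2 kcal/mol: within the allowance. The 53 steps counted include this step.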